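How high is the barrier of this step, and how far does that number differ from one level of theory to another?

Let us begin with the ring of atoms in which the bonds change, and for that we need the reaction in front of us: `CC[N+:2](=[CH2:4])[O-:7].CC(=O)OC[C:9]#[C:1]C>>CC[N:2]1[CH2:4][C:9](COC(C)=O)=[C:1](C)[O:7]1`. At the saddle point the reacting atoms form a ring of five: N2, C4, C9, C1 and O7. The step drawn here, read from left to right, is a 1,3-dipolar cycloaddition of a nitrone to an alkyne.

Now read the two structures slowly. On the left, N2 carries an ethyl group, a double bond to the methylene carbon C4, and O7; N2 bears the formal plus charge and O7 the formal minus charge. In the other molecule, C9 and C1 are the two ends of a triple bond. C9 carries the side chain with the ester group, and C1 carries a methyl group. Two bonds form: C4-C9 and O7-C1. On the product side C4-N2 drops to a single bond, C9-C1 drops to a double bond, and the formal charges are gone.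

A saddle point has to be located at some level, and here that level is B3LYP-D3(BJ)/def2-SVP: the saddle point and the minima on both sides were optimised there. Every other level in this answer is a single point on those geometries. That leaves some open questions. What does each of the other levels do to the barrier, and in which direction? Where does the barrier then stand at each level? And what reaction energy does each level give for the whole step?

Energies are given in electronic energy at B3LYP-D3(BJ)/def2-SVP in the gas phase and a barrier is counted from the separated molecules, unless something else is named.

Take the shifts one level at a time. With B3LYP-D3(BJ)/def2-SVP as the reference, B3LYP/6-31G(d)//B3LYP-D3(BJ)/def2-SVP gives a barrier, counted from the separated molecules, that is 8.3 kcal/mol higher, in electronic energy in the gas phase. Next, with B3LYP-D3(BJ)/def2-SVP as the reference, ωB97M-V/def2-TZVP//B3LYP-D3(BJ)/def2-SVP gives a barrier, counted from the separated molecules, that is 5.5 kcal/mol higher, in electronic energy in the gas phase. For the third level, with B3LYP-D3(BJ)/def2-SVP as the reference, ωB97X-D/6-311+G(d,p)//B3LYP-D3(BJ)/def2-SVP gives a barrier, counted from the separated molecules, that is 6.0 kcal/mol higher, in electronic energy in the gas phase.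

Now to the barriers themselves, in the same order of levels. On the geometries optimised at B3LYP-D3(BJ)/def2-SVP, the saddle point's and those of the minima on both sides, the barrier in electronic energy above the separated molecules in the gas phase comes to 6.0 kcal/mol at B3LYP-D3(BJ)/def2-SVP, 14.3 kcal/mol at B3LYP/6-31G(d), 11.5 kcal/mol at ωB97M-V/def2-TZVP and 12.0 kcal/mol at ωB97X-D/6-311+G(d,p).

The reaction energies get a paragraph of their own, in that order again. The geometry's own level gives a -53.9 kcal/mol reaction energy between the separate, relaxed molecules of the two sides, in electronic energy at B3LYP-D3(BJ)/def2-SVP in the gas phase. Next stands a -48.1 kcal/mol reaction energy between the separate, relaxed molecules of the two sides, in electronic energy at B3LYP/6-31G(d)//B3LYP-D3(BJ)/def2-SVP in the gas phase. Then comes a -54.6 kcal/mol reaction energy between the separate, relaxed molecules of the two sides, in electronic energy at ωB97M-V/def2-TZVP//B3LYP-D3(BJ)/def2-SVP in the gas phase, and the series closes with a -52.8 kcal/mol reaction energy between the separate, relaxed molecules of the two sides, in electronic energy at ωB97X-D/6-311+G(d,p)//B3LYP-D3(BJ)/def2-SVP in the gas phase.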